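The bonds that have to be made and broken are those that differ between the two sides of `O=[N+]([O-])c1ccc(-[n:3]2[n:6][n:7][c:9](C(F)(F)F)[n:4]2)cc1>>O=[N+]([O-])c1ccc([N-:3][N+:4]#[C:9]C(F)(F)F)cc1.[N:6]#[N:7]`. As drawn, from left to right, this step is a loss of dinitrogen from a 2-substituted tetrazole to a nitrile imine. C9-N7 and N3-N6 are the two bonds that break, and no new bond joins a pair of atoms that are apart in the reactant. The reactant `O=[N+]([O-])c1ccc(-[n:3]2[n:6][n:7][c:9](C(F)(F)F)[n:4]2)cc1` is one molecule with a five-membered ring of four nitrogen atoms and one carbon atom, attached through a nitrogen atom to a benzene ring. Round the five-membered ring the atoms stand in the sequence N3, N6, N7, C9, N4, with N4 bonded back to N3. N3 bears the para-nitrophenyl group and has three neighbours: N4, N6 and a carbon atom of the benzene ring. C9 bears the trifluoromethyl group and has N4, N7 and the carbon atom of that group as neighbours. N4, N6 and N7 carry no substituent. The product side holds two separate molecules. One is the nitrile imine `O=[N+]([O-])c1ccc([N-:3][N+:4]#[C:9]C(F)(F)F)cc1`, an open chain of N3, N4 and C9 with the para-nitrophenyl group on N3 and the trifluoromethyl group on C9. In this chain N3 has a formal negative charge, N4 has a formal positive charge, and C9-N4 is drawn as a triple bond. The other is dinitrogen, `[N:6]#[N:7]`: N6-N7 is drawn as a triple bond, and neither atom has another neighbour. The two levels differ in how the energy is computed, not in the structures: the geometries are those of B3LYP-D3(BJ)/def2-SVP; all energies are electronic energies in the gas phase; a reaction energy is the difference between the separate, relaxed molecules of the two sides. This step's reaction energy reads 18.0 kcal/mol at M06-2X/def2-TZVP and 21.5 kcal/mol at ωB97M-V/def2-TZVP: the reaction energy shifts by +3.5 kcal/mol. Over 274 counted steps of this class, the same change of level shifts the reaction energy by +3.6 kcal/mol in the median, by +3.0 kcal/mol to +5.4 kcal/mol in eight of ten; this step is among those counted and lies inside that span. As to a further step of the class, add 3.6 kcal/mol to its reaction energy at M06-2X/def2-TZVP to estimate the one at ωB97M-V/def2-TZVP, usually to within 1.8 kcal/mol, that span's farthest reach from its median; the margin is on the shift between the two levels alone, not on how accurate either level is. For this step the rule yields 18.0 kcal/mol plus 3.6 kcal/mol, that is 21.6 kcal/mol; at ωB97M-V/def2-TZVP the calculation gives 21.5 kcal/mol; the difference, 0.1 kcal/mol, is inside the margin.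

How often such an estimate holds was counted on some computed cases of the class; for further cases it may hold less often.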